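`CC(C)[C:9]1=[C:5](C)[CH2:4][N:2]=[N:7][CH2:3]1>>CC(C)[C:9]([C:5](C)=[CH2:4])=[CH2:3].[N:7]#[N:2]`

`C[C:5]1=[C:9](F)[CH2:3][N:7]=[N:2][CH2:4]1>>C[C:5]([C:9](F)=[CH2:3])=[CH2:4].[N:7]#[N:2]`

As drawn, from left to right, either reaction is a retro-Diels-Alder loss of dinitrogen from a 3,6-dihydropyridazine to a diene.

Both members start from the same six-membered ring of four carbons and two nitrogens. In the isopropyl member and in the fluoro member alike, the methylene carbons C3 and C4 are bonded to N7 and N2, N2 and N7 are joined by a double bond, and C9 and C5, which link C3 to C4, share a double bond, with a methyl group on C5. In both reactions C3-N7 and C4-N2 break, which opens the ring and leaves N2 and N7 as dinitrogen. N2-N7 rises to the triple bond of that molecule. C3-C9 rises to a double bond, C5-C4 rises to a double bond, and C9-C5 drops to a single bond. The one group that differs stands on C9: the isopropyl member carries an isopropyl group there, bonded through its central carbon, and the fluoro member carries a fluorine atom. C9 keeps this group throughout; it is an atom of two bonds that change, C3-C9 and C9-C5, and it lies next to C3, which gives up its bond to N7. The second product of each reaction is an open-chain diene along C3, C9, C5 and C4, with methylene ends at C3 and C4, the methyl group on C5 and the varied group on C9.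

The level B3LYP-D3(BJ)/def2-SVP and the gas phase apply to every barrier here; for either member a barrier is the height above the reactant at its lowest located minimum; one set of geometries, from B3LYP-D3(BJ)/def2-SVP, serves both kinds of energy, and the harmonic frequencies come from there too; gaps of 1.0 kcal/mol or less are left uncalled; the free energies are for 298.15 K, each molecule taken as an ideal gas at 1 atm.

The barriers in electronic energy are 12.1 kcal/mol for the isopropyl member and 10.7 kcal/mol for the fluoro member: the two lie 1.4 kcal/mol apart, and the fluoro member has the lower barrier.

In free energy the calculation gives 10.2 kcal/mol for the isopropyl member and 8.1 kcal/mol for the fluoro member; between the two lies a gap of 2.1 kcal/mol, the fluoro member being the lower.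

Going from electronic energy to free energy, the barrier of the isopropyl member moves by -1.9 kcal/mol, that of the fluoro member by -2.6 kcal/mol; the gap between the two, counted as the fluoro member's barrier less the isopropyl member's, changes from -1.4 kcal/mol to -2.1 kcal/mol, by 0.7 kcal/mol.

Among 315 counted pairs that 253 reactions of the class form, barriers move by 1.8 kcal/mol in the median, gaps by 0.4 kcal/mol, each taken without its sign; in eight of ten pairs the gap moves by 0.7 kcal/mol at most; the order that is called in electronic energy, in 144 pairs, stands in free energy in 120, is turned round in none and is too close to call in 24; the count takes in this pair too.

Where a further pair of the class comes in, take the gap in electronic energy as the estimate of the gap in free energy, usually to within 0.7 kcal/mol; against a gap's 0.4 kcal/mol, a barrier's own median move is 1.8 kcal/mol: twice as much or more; none of these numbers says how accurate the harmonic treatment is.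

The gap of this pair moves by 0.7 kcal/mol, which lies within the 0.7 kcal/mol that covers eight cases of ten; and the order stands: the lower barrier is the fluoro member's in electronic energy and in free energy.

How often such an estimate holds was counted on some computed cases of the class; for further cases it may hold less often.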